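A: How high is the barrier for opening this four-membered ring, and how far does the number differ from one level of theory to another?

B: Let us begin with the drawing: `O=[C:1]1[CH:2]=[CH:3][C@@:7]1(F)Cc1ccccc1>>O=[C:1]=[CH:2]/[CH:3]=[C:7](/F)Cc1ccccc1`. On the left, C7 carries a fluorine and a benzyl group. Its ring neighbours are C1, the carbonyl carbon, and C3, one end of the ring double bond. C2 and C3 each carry one hydrogen. The ring of the reactant has four carbons.

Now compare the right side. C1-C7 breaks, C1-C2 rises to a double bond, C3-C7 rises to a double bond, and C2-C3 drops to a single bond. The oxygen stays on C1, and the fluorine and the benzyl group stay on C7. The ring is gone, and an open chain remains.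

The step drawn here, read from left to right, is an electrocyclic ring opening of a cyclobutenone to a vinylketene.

The saddle point and the minima on both sides were optimised at B3LYP-D3(BJ)/def2-SVP in the gas phase. Three questions are open. How high is the saddle point above the reactant? Where does the product lie against the reactant? And how far do these numbers differ from level to level?

Unless something else is named, an energy here is an electronic energy at B3LYP-D3(BJ)/def2-SVP in the gas phase, and a barrier is counted from the reactant at its lowest located minimum. The step meets a 24.8 kcal/mol barrier in electronic energy above the reactant at its lowest located minimum at B3LYP-D3(BJ)/def2-SVP in the gas phase. The two sides are separated by a reaction energy in electronic energy between the separate, relaxed molecules of the two sides at B3LYP-D3(BJ)/def2-SVP in the gas phase that comes to -5.6 kcal/mol.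

Take the basis set next. Here the step meets a 25.1 kcal/mol barrier in electronic energy above the reactant at its lowest located minimum at B3LYP-D3(BJ)/6-31G(d)//B3LYP-D3(BJ)/def2-SVP in the gas phase. The two sides are separated by a reaction energy in electronic energy between the separate, relaxed molecules of the two sides at B3LYP-D3(BJ)/6-31G(d)//B3LYP-D3(BJ)/def2-SVP in the gas phase that comes to -3.6 kcal/mol. Set against B3LYP-D3(BJ)/def2-SVP, B3LYP-D3(BJ)/6-31G(d)//B3LYP-D3(BJ)/def2-SVP moves the barrier, counted from the reactant at its lowest located minimum, by 0.2 kcal/mol, which counts as about the same, both in electronic energy in the gas phase.

Next come another functional and another basis set. The step now meets a 28.3 kcal/mol barrier in electronic energy above the reactant at its lowest located minimum at M06-2X/6-311+G(d,p)//B3LYP-D3(BJ)/def2-SVP in the gas phase. The two sides are separated by a reaction energy in electronic energy between the separate, relaxed molecules of the two sides at M06-2X/6-311+G(d,p)//B3LYP-D3(BJ)/def2-SVP in the gas phase that comes to -2.6 kcal/mol. Set against B3LYP-D3(BJ)/def2-SVP, M06-2X/6-311+G(d,p)//B3LYP-D3(BJ)/def2-SVP raises the barrier, counted from the reactant at its lowest located minimum, by 3.5 kcal/mol, both in electronic energy in the gas phase.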